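`COC[C@H]1[C@H](C(=O)OC)[C@@H:9]2[C:8](=O)[O:3][C@H:7]1[CH:1]=[CH:2]2`

Two bonds have to be broken, C9-C8 and C7-O3, and no pair of atoms that starts apart gets joined: `COC[C@H]1[C@H](C(=O)OC)[C@@H:9]2[C:8](=O)[O:3][C@H:7]1[CH:1]=[CH:2]2>>O=[C:8]=[O:3].COC[C@H]1[C@H](C(=O)OC)[CH:9]=[CH:2][CH:1]=[CH:7]1`. As drawn, from left to right, this step is a retro-Diels-Alder loss of carbon dioxide from the bicyclic adduct of a 2-pyrone and an alkene. The starting molecule is a bicycle with C9 and C7 as its bridgeheads, each carrying one hydrogen, and three two-atom bridges run between them. One bridge is the cyclic ester link, with C8 bound to C9, O3 bound to C7, and a carbonyl oxygen on C8. Another is the carbon-carbon double bond between C2 and C1, with C2 bound to C9 and C1 bound to C7. The third is a pair of saturated carbons with one hydrogen each: the one bound to C9 carries a methyl ester group, and the one bound to C7 carries a methoxymethyl group. C9-C8 joins two carbons, while C7-O3 joins a carbon to the ring oxygen. C8, O3 and the carbonyl oxygen make up the carbon dioxide, in which O3-C8 rises to a double bond. The other product is a six-membered carbocycle, a cyclohexadiene built from C9, C2, C1, C7 and the two substituted carbons. In that ring C9-C2 rises to a double bond, C1-C7 rises to a double bond, and C2-C1 drops to a single bond. Four stereocentres are drawn in the starting molecule and two in the cyclohexadiene; C9 and C7 are the two that become alkene carbons. No structure was relaxed in a solvent model: each such model acts on the gas-phase geometries as they are; a barrier is counted from the reactant at its lowest located minimum; one level serves throughout, B3LYP-D3(BJ)/def2-SVP, and the energies are electronic. In the gas phase this step's barrier is 32.3 kcal/mol; in a conductor-like polarizable continuum model of acetonitrile it is 29.5 kcal/mol; the shift with the change of medium is -2.8 kcal/mol. With 400 steps of this class counted, the barrier shifts by a median of -1.8 kcal/mol, in eight of ten steps by -2.4 kcal/mol to -0.8 kcal/mol; this step is one of the counted; it lies below that span. Where a further step of this class comes in, its barrier in the gas phase less 1.8 kcal/mol stands for the one in the conductor-like model of acetonitrile, the margin being 1.0 kcal/mol (so far does the span reach from its median); the margin takes up the spread of the shift: how near a continuum model comes to a real solvent is another matter; with 1.0 kcal/mol of margin on 1.8 kcal/mol, eight cases of ten share the sign of the shift, while its size runs from -2.4 kcal/mol to -0.8 kcal/mol. Carried out on this step, the rule gives 32.3 kcal/mol less 1.8 kcal/mol, that is 30.5 kcal/mol; computed in the conductor-like model of acetonitrile, the barrier is 29.5 kcal/mol, and that leaves 1.0 kcal/mol, inside the margin; had nothing been taken off, 2.8 kcal/mol would lie between the two; a step past the span's end nearer the median may still be inside the margin, which goes by the longer side. With the geometries unchanged, a better level, ωB97M-V/def2-TZVP, gives this step a gas-phase barrier of 39.6 kcal/mol.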